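The forecaster reasoned from `c1ccc(O[C@@H]2C[C@@H:5]3[CH:2]=[CH:8][C@H:9]2[N:6]=[N:3]3)cc1>>c1ccc(O[C@@H]2C[CH:5]=[CH:2][CH:8]=[CH:9]2)cc1.[N:3]#[N:6]` that a weak nitrogen-nitrogen double bond would give way to the triple bond of dinitrogen. The step drawn here, read from left to right, is a retro-Diels-Alder loss of dinitrogen from the bridged adduct of an azine and an alkene or allene.

The drawing is easy to read. C5 and C9 are the bridgeheads. N3 and N6 span them on one side, and C2 and C8 span them through a double bond on another. The third bridge runs from C5 through a methylene group to the carbon that bears the phenoxy group, and that carbon is joined to C9. C5-N3 and N6-C9 break. C5-C2 rises to a double bond, as does C9-C8, and C8-C2 drops to a single bond. What stays behind is a six-membered carbon ring with two conjugated double bonds.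

The forecaster expected a large release of energy from this change. The forecaster reasoned that the electrons would shift around one cycle with no diradical stage. It concluded that the transition state should come early. Both carbon-nitrogen bonds would then be stretched only part of the way from their resting length, and the one on the phenoxy side would be marginally the longer. The forecaster expected a barrier that would be low for a bond-breaking process.

Now to the optimised structures. The path opens with a C5-N3 distance of 1.52 Å at the reactant end of the path and reaches a C5-N3 distance of 1.82 Å at the transition state. The forecast of 1.94 Å for C5-N3 came out 0.12 Å too long, which counts as a hit. On the phenoxy side the path opens with an N6-C9 distance of 1.52 Å at the reactant end of the path and reaches an N6-C9 distance of 1.82 Å at the transition state. The forecast of 1.97 Å for N6-C9 came out 0.15 Å too long, which counts as a hit.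

Lengths tell a chemist only part of the story, and bond orders add the rest. By bond order is meant the Wiberg bond order in the IAO basis, by charge the IAO charge, at B3LYP-D3(BJ)/def2-SVP. The breaking pair shows C5-N3 with a bond order of 0.59 at the transition state and N6-C9 with a bond order of 0.59. The nitrogen pair has N3-N6 with a bond order of 2.32. In the carbon ring there are C5-C2 with a bond order of 1.24, C9-C8 with a bond order of 1.24 and C8-C2 with a bond order of 1.60. The calculation also assigns a synchronicity of 1.00 at the transition state. The two breaking bonds have made 36% of their change in bond order on average at the transition state. The blind forecast that the transition state would be early holds: the transition state is early.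

Along the path the bonds change in one stage, and along the path C5-N3 and N6-C9 change together. The charges come next. The carbon end shows -0.05 e on C5 at the reactant end of the path and -0.07 e on C5 at the transition state. The nitrogen end shows -0.10 e on N3 at the reactant end of the path and -0.07 e on N3 at the transition state.

What a synthetic chemist wants most is the energy. The setting, unless another is named: electronic energy, M06-2X/def2-TZVP//B3LYP-D3(BJ)/def2-SVP, the gas phase, with a barrier measured from the reactant at its lowest located minimum. The whole step comes to a -39.2 kcal/mol reaction energy at M06-2X/def2-TZVP//B3LYP-D3(BJ)/def2-SVP in the gas phase, in electronic energy, between the separate, relaxed molecules of the two sides. The choice of medium comes up as well. Going from the gas phase to a conductor-like polarizable continuum model of toluene at B3LYP-D3(BJ)/def2-SVP, in electronic energy, moves the barrier, counted from the reactant at its lowest located minimum, by 0.9 kcal/mol: the two values count as about the same. For the polar medium there are two models. Going from the gas phase to a conductor-like polarizable continuum model of acetonitrile at B3LYP-D3(BJ)/def2-SVP, in electronic energy, raises the barrier, counted from the reactant at its lowest located minimum, by 1.7 kcal/mol. With the second model, going from the gas phase to the SMD (solvation model based on density) continuum model of acetonitrile at B3LYP-D3(BJ)/def2-SVP, in electronic energy, raises the barrier, counted from the reactant at its lowest located minimum, by 2.1 kcal/mol. Back in the gas phase, level after level on the same structures (the saddle point and the minima on both sides, from B3LYP-D3(BJ)/def2-SVP), the barrier in electronic energy above the reactant at its lowest located minimum in the gas phase reads 6.5 kcal/mol at B3LYP-D3(BJ)/def2-SVP, 8.9 kcal/mol at M06-2X/6-311+G(d,p), 10.2 kcal/mol at ωB97X-D/6-311+G(d,p), 10.2 kcal/mol at ωB97X-D/def2-TZVP and 8.8 kcal/mol at M06-2X/def2-TZVP. The blind forecast of 18.0 kcal/mol for the barrier in electronic energy above the reactant at its lowest located minimum at M06-2X/def2-TZVP//B3LYP-D3(BJ)/def2-SVP in the gas phase came out 9.2 kcal/mol too high.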